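`CO/[CH:1]=[CH:9]/[CH:3]=[CH:7]/C.FC[CH:4]=[O:8]`

What does swapping the methoxy group on C1 for a phenyl group do to this ring closure?

Both reactions share one partner, `O=CCF`, and one plan, drawn for the methoxy member as `CO/[CH:1]=[CH:9]/[CH:3]=[CH:7]/C.FC[CH:4]=[O:8]>>CO[C@H:1]1[CH:9]=[CH:3][C@@H:7](C)[O:8][C@H:4]1CF`. In both, a methyl group stays on C7. C1-C4 forms between one end of the chain and the carbonyl carbon, and C7-O8 forms between the other end and the carbonyl oxygen. The drawn product is a ring of six atoms, and C9-C3 rises to a double bond, while C1-C9, C3-C7 and C4-O8 drop to single bonds.

The phenyl member starts from `C/[CH:7]=[CH:3]/[CH:9]=[CH:1]/c1ccccc1`. The one change sits on C1, an atom that gains a bond: it carries methoxy in one member and phenyl in the other. That leaves three questions. How high is each barrier? How far has each new bond come at the transition state? What charge sits on the atoms of the bond at C1?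

For the energies, unless something else is named, barriers are counted from the separated molecules and given in electronic energy, in the gas phase, at ωB97M-V/def2-TZVP//B3LYP-D3(BJ)/def2-SVP. Going from the methoxy member to the phenyl member lowers the barrier in electronic energy above the separated molecules at ωB97M-V/def2-TZVP//B3LYP-D3(BJ)/def2-SVP in the gas phase by 2.6 kcal/mol, from 23.3 kcal/mol to 20.7 kcal/mol.

Now to the transition state of each member, where by bond order is meant the Wiberg bond order in the IAO basis, by charge the IAO charge, at B3LYP-D3(BJ)/def2-SVP. The group stands on C1. The next bond to ask about is C1-C4, and then C7-O8. The two members are about the same in the share of its change in bond order that C1-C4 has made, the share of its change in bond order that C7-O8 has made, the charge on C7 and the charge on O8, all at the transition state.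

Back on C1 itself, the charge on C1 at the transition state of the methoxy member, 0.06 e, is more positive than that at the transition state of the phenyl member, -0.15 e. The carbonyl carbon at the other end of that new bond appears as C4 with a charge of 0.12 e at the transition state of the methoxy member and as C4 with a charge of 0.14 e at the transition state of the phenyl member.

Where does each saddle point stand on its path? The transition state is central in both members.

And where does each step end? The reaction energy in electronic energy between the separate, relaxed molecules of the two sides at ωB97M-V/def2-TZVP//B3LYP-D3(BJ)/def2-SVP in the gas phase for the phenyl member, -29.0 kcal/mol, is lower than that for the methoxy member, -25.6 kcal/mol.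

One more look at the two barriers, this time from the calculation that supplied the geometries: the barrier in electronic energy above the separated molecules at B3LYP-D3(BJ)/def2-SVP in the gas phase for the methoxy member, 17.0 kcal/mol, is higher than that for the phenyl member, 15.6 kcal/mol.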